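In the step `c1cc(C(=O)N(c2c(c(cc[c:9]2)C(=O)C2CCN(CC2)C)OC)C[CH:8]=[CH2:3])ccc1F>>C1N(C)CCC(C1)C(c1c(c2N(C[CH:8][CH2:3][c:9]2cc1)C(=O)c1ccc(F)cc1)OC)=O`, which bonds change, what does the transition state look like, and how large is the barrier?

C3-C9 is the bond to be made, and C3-C8 turns into a single bond; the drawn structures mark nothing as broken. The change drawn is an attack of an aryl radical on an allyl group that makes a six-membered ring. In the reactant, C9 is the benzene ring carbon that carries the unpaired electron, and it bears no hydrogen. Its neighbour in the ring bears the nitrogen. That nitrogen carries the fluorobenzoyl group and the allyl chain, whose terminal methylene carbon is C3 and whose inner alkene carbon is C8. Next to the nitrogen-bearing carbon stands a methoxy group, and next to that a ketone. In the product, C3 is bonded to C9, and the unpaired electron sits on C8, inside the new ring.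

How short is the forming bond at the transition state, and how far has the alkene bond stretched there? The reactant has C3-C8 at 1.32 Å in the path's first minimum. The transition state has C3-C9 of length 2.31 Å at the transition state, alongside C3-C8 at 1.35 Å at the saddle. The product has a C3-C9 separation of 1.51 Å at the path's end, alongside C3-C8 at 1.49 Å in the path's last minimum.

How high is the barrier to this geometry? For the energies, values are gas-phase free energy (298 K, 1 atm, low modes treated after Grimme), measured from the minimum on the reactant side. The origin of both energies and geometries is a neural network potential named OrbMol v2. The computed step has a barrier that comes to 5.8 kcal/mol. And where does the step come out? For the ring closure, the computation finds a reaction energy that comes to -38.5 kcal/mol between the two end minima. The path started from one initial conformer. The potential imitates ωB97M-V with def2-TZVPD.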